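Notes to self, bonds to start with: in `C[CH:3]=[N+:8]=[N-:9].C[C:5]#[C:1]c1ncco1>>C[C@@H:3]1[N:8]=[N:9][C:1](c2ncco2)=[C:5]1C`, C3-C5 and N9-C1 have to be made, and no bond has to be broken outright. As drawn, from left to right, this step is a 1,3-dipolar cycloaddition of a diazo compound to an alkyne. The diazo partner is diazoethane, `C[CH:3]=[N+:8]=[N-:9]`: C3 carries a methyl group and one hydrogen and is double-bonded to N8, which has the formal plus charge, while the terminal N9 has the formal minus charge. The alkyne is `C[C:5]#[C:1]c1ncco1`, with a substituent at each end: C5 carries a methyl group, and C1 carries an oxazole ring, attached through the ring carbon that lies between the ring oxygen and the ring nitrogen. Note the pairing: the diazo carbon C3 goes to the methyl-bearing C5, and the terminal N9 goes to the oxazole-bearing C1. C3-N8 drops to a single bond, and C5-C1 drops to a double bond. The product, `C[C:5]1=[C:1](c2ncco2)[N:9]=[N:8][C@H:3]1C`, has a new five-membered ring of C3, N8, N9, C1 and C5 and no formal charges; C3 is now a stereocentre, bearing its methyl group and hydrogen. Electronic energies in the gas phase, barriers from the complex of the two partners; both levels on geometries from B3LYP-D3(BJ)/def2-SVP. This step's barrier is 20.7 kcal/mol at M06-2X/def2-TZVP and 19.4 kcal/mol at ωB97M-V/def2-TZVP: it moves by -1.3 kcal/mol. Computed alike, 54 steps of its class show a median move of -1.5 kcal/mol; between -2.1 kcal/mol and -1.1 kcal/mol fall eight of ten moves: this step lies inside that span. For a next step computed alike, put the ωB97M-V/def2-TZVP barrier at the M06-2X/def2-TZVP barrier plus the class's median, allowance 0.6 kcal/mol: for eight of ten or more of the counted steps the allowance was enough. Left as it stands, this step's 20.7 kcal/mol at M06-2X/def2-TZVP lies 1.3 kcal/mol from its barrier at ωB97M-V/def2-TZVP; the sum with the median, 19.2 kcal/mol, is 0.2 kcal/mol off, within the allowance. This step belongs to the 54 steps counted.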